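In `c1n[cH:2][n:3][n:5][cH:6]1.CC(C)(c1ncco1)[C:1]#[CH:4]>>CC(C)(c1ncco1)[c:1]1[cH:2]nc[cH:6][cH:4]1.[N:5]#[N:3]`, hydrogen sits on three of the four reacting carbons: on C2 and C6 of the triazine `c1[cH:6][n:5][n:3][cH:2]n1`, and on the terminal alkyne carbon C4 of `[CH:4]#[C:1]C(C)(C)c1ncco1`, while C1 bears a carbon with two methyl groups and an oxazole ring. The step drawn here, read from left to right, is a Diels-Alder reaction of a triazine or pyridazine with an alkyne in which dinitrogen leaves in the same kinetic step. From the saddle point the path followed at this level leads down to the aromatic ring and dinitrogen; at the bicyclic adduct's geometry, far below the saddle point, it crosses a nearly flat shelf, falling only a little, without stopping at a minimum: on this path cycloaddition and loss of dinitrogen are one step. The triazine is a six-membered ring with three nitrogens: N3 and N5 are neighbours, C2 stands between N3 and the remaining ring nitrogen, and C6 stands between N5 and an unlabelled ring carbon bearing hydrogen. The carbon attached to C1 carries no hydrogen, and the oxazole ring is bound to it through the ring carbon between oxygen and nitrogen. Two carbon-carbon bonds form, C6-C4 and C2-C1, and two bonds of the triazine break, C6-N5 and N3-C2. N5 and N3 leave as dinitrogen, `[N:5]#[N:3]`, in which N5-N3 is the triple bond. The triple bond C4-C1 of the alkyne becomes a ring bond of the pyridine `CC(C)([c:1]1[cH:4][cH:6]cn[cH:2]1)c1ncco1`. Its six-membered ring consists of C1, C2, the remaining nitrogen, the unlabelled carbon, C6 and C4. In this ring, C2 stands between the substituted carbon C1 and the nitrogen, and C4 stands between C1 and C6. A solvent model enters by single points alone, on the geometries optimised in the gas phase; barriers are heights above the separated molecules; all barriers rest on electronic energies from B3LYP-D3(BJ)/def2-SVP. For this step a barrier of 18.6 kcal/mol in a conductor-like polarizable continuum model of acetonitrile stands beside one of 19.8 kcal/mol in the SMD (solvation model based on density) continuum model of acetonitrile: the change of model shifts the barrier by +1.2 kcal/mol. In the class as counted, 208 steps, the median of the shifts is +0.9 kcal/mol, and +0.4 kcal/mol to +1.4 kcal/mol is the span of eight in ten; this step, itself counted, lies within that span. If a further step of this class is in question, the barrier in the SMD model of acetonitrile is estimated as the one in the conductor-like model of acetonitrile plus 0.9 kcal/mol; that estimate has a margin of 0.5 kcal/mol, the farthest that the span runs from its median; such a margin leaves each model's own error aside; the margin of this class is larger than half of its median shift (0.5 kcal/mol against 0.9 kcal/mol): in eight of ten counted steps the barrier shifts the same way, by +0.4 kcal/mol at one end and +1.4 kcal/mol at the other. Worked through for this step, 18.6 kcal/mol plus 0.9 kcal/mol equals 19.5 kcal/mol, and the calculation in the SMD model of acetonitrile has 19.8 kcal/mol; the gap, 0.3 kcal/mol, lies inside the margin; with nothing added the gap would be 1.2 kcal/mol.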